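Two new bonds have to appear in `O=C1CC[N+:4](=[CH2:5])[N-:1]1.COC(=O)C[N:8]=[CH2:3]>>COC(=O)C[N:8]1[CH2:5][N:4]2CCC(=O)[N:1]2[CH2:3]1`: C5-N8 and N1-C3. Let us write them on the board and then look at the double bonds beside them. C5-N4 drops to a single bond, and N8-C3 drops to a single bond. The step drawn here, read from left to right, is a 1,3-dipolar cycloaddition of an azomethine imine to an imine. Partner A is `[CH2:5]=[N+:4]1CCC(=O)[N-:1]1`, which bears N1, N4 and C5, and partner B is `[CH2:3]=[N:8]CC(=O)OC`, which bears C3 and N8.

What sits around the reacting atoms? In partner A, N1 bears the formal negative charge and is bonded to the ring carbonyl carbon, while N4 bears the formal positive charge and holds C5, a bare methylene end. In partner B, C3 is a bare methylene end as well, and N8 carries a methylene link to the methyl ester group. The product, `COC(=O)CN1CN2CCC(=O)N2C1`, has two five-membered rings that share a nitrogen-nitrogen bond.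

So we have several open questions on the board. Does the path stop anywhere on the way? What do the new bonds look like at the saddle point? Which partner gives electrons, and how high is the climb?

Let us take the path. The path runs in one stage. Its transition state is endo in shape. The optimised structure has a single imaginary frequency of 426i cm-1. What is moving in that mode? Of the stretching of the two forming bonds in the imaginary mode, C5-N8 makes up 85%.

Now we come to the distances. The calculation finds C5-N8 at 1.95 Å and N1-C3 at 2.17 Å at the transition state. Beside these we set C5-N8 at 1.46 Å at the product end of the path and N1-C3 at 1.45 Å.

We need one convention for the next step: bond orders are Wiberg bond orders in the IAO basis and charges are IAO charges, at B3LYP-D3(BJ)/def2-SVP. How far has each new bond come? The saddle point carries C5-N8 with a bond order of 0.46 at the transition state and N1-C3 with a bond order of 0.33. The two drawn double bonds stand at C5-N4 with a bond order of 1.38 and N8-C3 with a bond order of 1.56. Where does that place the saddle point between reactants and product? The two forming bonds have made 38% of their change in bond order on average, and this is an early transition state.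

Which way do the electrons go? The frontier orbitals offer one answer: the gap from the HOMO of partner B to the LUMO of partner A at B3LYP-D3(BJ)/def2-SVP, 5.2 eV, is smaller than the gap from the HOMO of partner A to the LUMO of partner B at B3LYP-D3(BJ)/def2-SVP, 5.7 eV. Counting charge, we see that partner A has taken up 0.05 e of charge at the transition state.

Now for the climb. Unless something else is named, barriers are counted from the separated molecules and given in electronic energy, in the gas phase, at ωB97M-V/def2-TZVP//B3LYP-D3(BJ)/def2-SVP. The calculation gives a barrier of 5.6 kcal/mol at ωB97M-V/def2-TZVP//B3LYP-D3(BJ)/def2-SVP in the gas phase, in electronic energy, above the separated molecules. Beside it we write a barrier of 6.5 kcal/mol at M06-2X/def2-TZVP//B3LYP-D3(BJ)/def2-SVP in the gas phase, in electronic energy, above the separated molecules. Where does the step end? It closes with a -38.1 kcal/mol reaction energy at ωB97M-V/def2-TZVP//B3LYP-D3(BJ)/def2-SVP in the gas phase, in electronic energy, between the separate, relaxed molecules of the two sides.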